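The bonds to make in `CS[CH:6]=[C:7]=O.CS[CH:3]=[C:5]=O>>CS[C@H:6]1[C:7](=O)[C@H:3](SC)[C:5]1=O` are C6-C5 and C7-C3, while C6-C7 and C3-C5 each drops to a single bond, and no bond breaks outright. As drawn, from left to right, this step is a [2+2] cycloaddition of two ketenes to a cyclobutane-1,3-dione. On the left stand two copies of one molecule, a ketene with a methylthio group on its end carbon. In the labelled drawing, `CS[CH:6]=[C:7]=O` is the copy that holds C6 and C7, and `CS[CH:3]=[C:5]=O` is the copy that holds C3 and C5. As a chemist at the drawing board, I mark the end carbons, C6 and C3: each bears a hydrogen and the sulfur of a methylthio group. The middle carbons are C7 and C5, and each has a double bond to oxygen. Each new bond joins the end carbon of one molecule to the middle carbon of the other. On the right stands one molecule, `CS[C@H:6]1[C:7](=O)[C@H:3](SC)[C:5]1=O`, with a ring of four carbon atoms. Two molecules go in and one comes out. In the product, C7 and C5 are ring ketone carbons, and C6 and C3 are drawn with defined stereochemistry. The class is one in which two molecules become one; a reaction energy here is the product side's energy less the reactant side's, taken between the separate, relaxed molecules of the two sides; the level is B3LYP-D3(BJ)/def2-SVP in the gas phase, for geometries and harmonic frequencies too; 298.15 K, every species an ideal gas at 1 atm. This step's reaction energy: -24.8 kcal/mol in electronic energy, -8.4 kcal/mol in free energy; the correction is +16.4 kcal/mol. +13.9 kcal/mol is the entropy term by itself: two freely moving molecules have become one, which trades translation and rotation for vibration; the rest of the correction, +2.5 kcal/mol, is zero-point energy and thermal enthalpy. Leaving the class aside and counting all 22,021 computed steps in which two molecules become one, none larger than 28 non-hydrogen atoms, the corrections have their median at +18.1 kcal/mol; +16.1 kcal/mol to +19.7 kcal/mol holds four in five; so a step of no known class is estimated by its electronic reaction energy plus 18.1 kcal/mol, with 2.0 kcal/mol as the margin. That margin comes from the classes counted, most of them cycloadditions, and does not hold for every class: many steps that join two molecules add only about 15 kcal/mol. Within the class, over 52 counted steps, the correction has its median at +16.6 kcal/mol; +15.8 kcal/mol to +17.3 kcal/mol holds four of five; this step lies inside that range. The class's rule gives a further step's reaction energy in free energy as its electronic reaction energy plus 16.6 kcal/mol, give or take 0.8 kcal/mol (how far that range reaches from its median); a margin here is on the correction alone, not on the reaction energy's own accuracy. On this step the coarser rule gives -6.7 kcal/mol against -8.4 kcal/mol computed: 1.7 kcal/mol apart, inside the coarser rule's margin of 2.0 kcal/mol. By the class's median, -24.8 kcal/mol plus 16.6 kcal/mol, the estimate for this step is -8.2 kcal/mol: a gap of 0.2 kcal/mol to the computed -8.4 kcal/mol, inside the class's margin of 0.8 kcal/mol; of the two the class's rule lands nearer.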